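What happens at the atoms of this step, and which groups stand beside them?

Start with the drawing, `C[C:7]#[N+:4][S-:8].c1csc([CH:3]=[O:1])c1>>C[C:7]1=[N:4][S:8][O:1][C@@H:3]1c1cccs1`, and with what sits at the reacting atoms: a methyl group on C7 and, on C3, a hydrogen and a thiophene ring joined through its carbon next to the ring sulfur.

As drawn, from left to right, this step is a 1,3-dipolar cycloaddition of a nitrile sulfide to a carbonyl group.

This way round is one of two ways in which these two partners could add; calculation alone does not settle which way such partners take in an experiment.

On the left stand two molecules. In the first, `C[C:7]#[N+:4][S-:8]`, C7 is triple-bonded to N4 and N4 carries S8, with a formal positive charge on N4 and a formal negative charge on S8. The second, `[O:1]=[CH:3]c1cccs1`, is an aldehyde whose C3 is double-bonded to O1. On the right stands one molecule, `C[C:7]1=[N:4][S:8][O:1][C@@H:3]1c1cccs1`, built around a five-membered ring of two carbons, one nitrogen, one sulfur and one oxygen. Two new bonds appear in it: C7-C3 forms between the nitrile carbon and the aldehyde carbon, and S8-O1 forms between the sulfur end of the first molecule and the carbonyl oxygen. No bond breaks as drawn. C7-N4, triple on the left, is a double bond on the right, and C3-O1 drops to a single bond. The formal charges on N4 and S8 are absent from the product. C3 is a stereocentre in the product, drawn as one configuration.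

Each reaction energy is the difference between the separate, relaxed molecules of the two sides: what the product side has, less what the reactant side has; in this class two molecules become one; geometries, harmonic frequencies and energies are all computed at B3LYP-D3(BJ)/def2-SVP in the gas phase. In electronic energy the reaction energy is -10.0 kcal/mol, with zero-point energy -7.1 kcal/mol: this step's correction comes to +2.9 kcal/mol. The correction is a change in zero-point energy, the energy that every vibration keeps even at absolute zero: where two molecules join, part of their translation and rotation turns into new vibrations, which add to the product side's zero-point energy. Across all classes, over 22,029 computed steps in which two molecules become one (none larger than 28 non-hydrogen atoms), the median correction is +4.5 kcal/mol, four in five from +3.4 kcal/mol to +5.6 kcal/mol; for a step whose class is not counted, that gives: electronic reaction energy plus 4.5 kcal/mol, margin 1.1 kcal/mol. That count is mostly of cycloadditions, though, and a whole class of any kind can lie outside its margin. Counting this class alone, 63 steps give a median correction of +3.7 kcal/mol, four in five between +3.1 kcal/mol and +4.6 kcal/mol; the step told here stands under that range. For a further step of the class: add 3.7 kcal/mol to its electronic reaction energy to obtain the one with zero-point energy; margin 0.9 kcal/mol (how far that range reaches from its median); it is the correction's spread that the margin measures: how accurate the reaction energy is at this level is another matter. On this step, by the count of molecules alone, -10.0 kcal/mol plus 4.5 kcal/mol gives -5.5 kcal/mol, 1.6 kcal/mol from the computed -7.1 kcal/mol: outside the count's margin of 1.1 kcal/mol. Worked with the class's median, -10.0 kcal/mol plus 3.7 kcal/mol comes to -6.3 kcal/mol, 0.8 kcal/mol from the computed -7.1 kcal/mol, inside the class's margin of 0.9 kcal/mol; here the class's rule comes nearer; a step beyond the end of the class's range that lies nearer the median can still lie inside the class's margin, which is that range's longer side. With the geometries unchanged, a better level, ωB97M-V/def2-TZVP, gives this step an electronic reaction energy of -21.5 kcal/mol.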